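In `ClC(Cl)(Cl)[C:3](=[NH:8])[O:1][CH2:7]/[CH:5]=[CH:9]/c1ccccc1>>ClC(Cl)(Cl)[C:3]([NH:8][C@H:9](c1ccccc1)[CH:5]=[CH2:7])=[O:1]` one bond has to be made, N8-C9, and one has to be broken, O1-C7. As drawn, from left to right, this step is a [3,3]-sigmatropic rearrangement of an allylic imidate to an amide (the Overman type). The reactant is an open chain whose one ring is the phenyl group on C9, and it has no stereocentre. Its carbon C3 carries the trichloromethyl group and two further neighbours: N8, joined to C3 by a double bond and bearing one hydrogen, and O1, joined to C3 by a single bond. O1 links C3 to the methylene carbon C7, the end of a three-carbon chain. C7 is joined by a single bond to C5, and C5 by a double bond to C9. That double bond is drawn trans, with the phenyl group on C9 opposite C7, and C5 and C9 each carry one hydrogen. N8 and C9 are the two ends of the six-atom sequence N8, C3, O1, C7, C5, C9, so the new bond joins the ends of that sequence. At the saddle point these six reacting atoms form a ring, a chair. Four further bonds change their order. C3-O1 rises to a double bond and N8-C3 drops to a single bond. C7-C5 rises to a double bond and C5-C9 drops to a single bond. The product `[CH2:7]=[CH:5][C@H:9]([NH:8][C:3](=[O:1])C(Cl)(Cl)Cl)c1ccccc1` has a carbonyl group at C3 and a new N8-C9 bond. N8 now bears C3, C9 and one hydrogen. C9 is a stereocentre, drawn with a defined configuration, and bears N8, the phenyl group, C5 and one hydrogen. C7 is now the terminal methylene of a vinyl group. On geometries from B3LYP-D3(BJ)/def2-SVP throughout: electronic energies in the gas phase, with barriers from the reactant at its lowest located minimum. From M06-2X/def2-TZVP to ωB97M-V/def2-TZVP this step's barrier goes from 37.5 kcal/mol to 34.6 kcal/mol: by -2.9 kcal/mol. Its class, 85 steps computed alike, has a median of -2.1 kcal/mol for that change, with eight of ten from -3.0 kcal/mol to -1.4 kcal/mol: this step lies inside that span. Add the class's median to a barrier at M06-2X/def2-TZVP: in eight of ten or more of these steps the sum lay within 0.9 kcal/mol of the barrier at ωB97M-V/def2-TZVP; on a next step of the class allow for as much. For this step too the sum came within the allowance: 35.4 kcal/mol, 0.8 kcal/mol from its barrier at ωB97M-V/def2-TZVP; without the median added the miss is 2.9 kcal/mol; this step is one of the 85 steps counted.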